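Both reactants, `O=[N+]([O-])[C:2]1=[C:1](Cl)[CH2:9][N:6]=[N:7][CH2:5]1` and `C[Si](C)(C)[C:2]1=[C:1](Cl)[CH2:9][N:6]=[N:7][CH2:5]1`, are six-membered rings. Chlorine sits on C1, C1 carries a double bond to C2, and N6 and N7 are joined by a double bond on the opposite side of the ring. The one difference is the group on C2: nitro in one member, trimethylsilyl in the other. The step of the nitro member is `O=[N+]([O-])[C:2]1=[C:1](Cl)[CH2:9][N:6]=[N:7][CH2:5]1>>O=[N+]([O-])[C:2]([C:1](Cl)=[CH2:9])=[CH2:5].[N:6]#[N:7]`, and the trimethylsilyl member undergoes the same change of bonds.

Two bonds break, C9-N6 and C5-N7, and N7-N6 rises to the triple bond of dinitrogen. In the carbon chain left behind, C9-C1 and C2-C5 rise to double bonds, and C1-C2 drops to a single bond. The varied group therefore stands on an atom that keeps its three neighbours, while both of its ring bonds change order. C2 is also the direct neighbour of C5, one end of a breaking bond. C9, the end of the other breaking bond, stands two bonds from C2, by way of C1.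

What does exchanging the group do to the barrier? Does C5-N7, the breaking bond nearer the group, respond differently from the remote C9-N6? Which atoms change their charge, and where does the step end?

Unless something else is named, an energy here is an electronic energy at ωB97M-V/def2-TZVP on geometries from B3LYP-D3(BJ)/def2-SVP in the gas phase, and a barrier is counted from the reactant at its lowest located minimum. In the calculation, from the trimethylsilyl member to the nitro member the barrier in electronic energy above the reactant at its lowest located minimum at ωB97M-V/def2-TZVP//B3LYP-D3(BJ)/def2-SVP in the gas phase goes down by 1.5 kcal/mol, from 13.7 kcal/mol to 12.2 kcal/mol.

Now the two transition states. By bond order is meant the Wiberg bond order in the IAO basis, by charge the IAO charge, at B3LYP-D3(BJ)/def2-SVP. Start with the breaking bonds, taking the silyl compound alone: the calculation finds that C9-N6 and C5-N7 are about equally far along at the transition state of the trimethylsilyl member. Setting the pair side by side, the two members are about the same in the share of its change in bond order that C9-N6 has made, the share of its change in bond order that C5-N7 has made, the charge on C9, the charge on C5 and the charge on N6, all at the transition state.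

One atom of the breaking bonds remains, N7, which is bonded to C5 in the reactant and stays attached to N6 throughout. At this atom, the charge on N7 at the transition state of the nitro member, -0.02 e, is more positive than that at the transition state of the trimethylsilyl member, -0.06 e.

Where does the step end? In each member the ring has opened to a chain of four carbons, C9, C1, C2 and C5, which carries the chlorine and the varied group, and dinitrogen stands apart from it. Comparing the two ends of the step, the reaction energy in electronic energy between the separate, relaxed molecules of the two sides at ωB97M-V/def2-TZVP//B3LYP-D3(BJ)/def2-SVP in the gas phase for the trimethylsilyl member, -33.8 kcal/mol, is higher than that for the nitro member, -37.1 kcal/mol.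

The barriers can also be compared with the energies of the geometry optimisations themselves, and there the barrier in electronic energy above the reactant at its lowest located minimum at B3LYP-D3(BJ)/def2-SVP in the gas phase for the nitro member, 9.7 kcal/mol, is lower than that for the trimethylsilyl member, 10.8 kcal/mol.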